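The groups at the reacting atoms can be read directly from the reaction as drawn: `O=[C:9]=[CH2:1].COC[C:4]#[CH:7]>>COC[C:4]1=[CH:7][CH2:1][C:9]1=O`. As drawn, from left to right, this step is a [2+2] cycloaddition of a ketene with an alkyne to a cyclobutenone.

The ketene is a chain of three heavy atoms: oxygen, C9 and C1. C9 is the central carbon, doubly bonded on one side to the oxygen and on the other to C1, and it carries no hydrogen. C1 is a methylene end with two hydrogens and no further substituent. The alkyne has its triple bond between C4 and C7. C7 is the terminal carbon and carries one hydrogen. C4 carries the one substituent of the alkyne, a methylene group joined to the oxygen of a methyl ether, so the ether oxygen stands two bonds away from C4.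

Two bonds form between the molecules. C1-C7 joins the methylene end of the ketene to the terminal carbon of the alkyne, and C9-C4 joins the central carbon of the ketene to the substituted carbon of the alkyne. In the same step, C1-C9 drops to a single bond. C4-C7, a triple bond in the alkyne, stands as a double bond in the product. The carbon-oxygen double bond at C9 and the ether side chain are drawn unchanged on both sides of the arrow.

What is new in the product is a ring of four carbons, which holds the carbonyl group at C9 and the double bond between C4 and C7, with the ether side chain on C4 and a ring methylene at C1.

Geometries from B3LYP-D3(BJ)/def2-SVP; on them electronic energies in the gas phase, barriers from the separated molecules. From M06-2X/def2-TZVP to ωB97M-V/def2-TZVP this step's barrier goes from 31.5 kcal/mol to 30.1 kcal/mol: by -1.4 kcal/mol. Over 51 steps of the class, computed alike, that change has a median of -0.8 kcal/mol; its middle eight tenths run from -1.4 kcal/mol to +0.3 kcal/mol: this step lies at the lower edge of that span. For a next step of this class computed alike: add the class's median to the barrier at M06-2X/def2-TZVP and allow for 1.1 kcal/mol: in eight of ten or more of these steps the sum lay that near the barrier at ωB97M-V/def2-TZVP. For this step the sum is 30.7 kcal/mol and the barrier at ωB97M-V/def2-TZVP 30.1 kcal/mol: 0.6 kcal/mol apart, within the allowance; without the median added the miss is 1.4 kcal/mol; this step is one of the 51 steps counted.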